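Where between its two ends does the saddle point of this step lie, and how high is it? The reaction as drawn is `N#Cc1cccc([CH:4]=[N+:9]([O-])[O-])c1.[CH2:7]=[O:2]>>N#Cc1cccc([C@H:4]([N+:9](=O)[O-])[CH2:7][O-:2])c1`. As drawn, from left to right, this step is an addition of a nitronate to an aldehyde, the carbon-carbon step of the Henry reaction. Partner A is `N#Cc1cccc([CH:4]=[N+:9]([O-])[O-])c1`, which bears C4 and N9, and partner B is `[CH2:7]=[O:2]`, which bears O2 and C7.

Start with the drawing. C4 carries one hydrogen and an aromatic ring, and the ring bears a cyano group meta to C4. C4 is drawn double-bonded to N9, which holds a formal positive charge and two oxygens, each with a formal negative charge. C7 bears two hydrogens and is drawn double-bonded to O2. One bond forms, C4-C7. C4-N9 drops to a single bond, and C7-O2 drops to a single bond, with a formal negative charge on O2 in the product. N9 ends up drawn with one oxygen double-bonded and one oxygen charged.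

For what comes next, by bond order is meant the Wiberg bond order in the IAO basis, by charge the IAO charge. How far has each of these bonds moved at the saddle point? The optimised structure has C4-C7 measuring 1.92 Å at the transition state, on the way to C4-C7 measuring 1.62 Å at the product end of the path. In that same structure the calculation finds a C4-C7 bond order of 0.52 at the transition state, a C4-N9 bond order of 1.09 and a C7-O2 bond order of 1.45. C4-C7 stands at 59% of its change in bond order, and the transition state is central.

Which of the two partners supplies electrons to the new bond? Partner A has given up 0.48 e of charge at the transition state, and partner B has taken up 0.48 e of charge at the transition state. On the atoms themselves, the calculation sets -0.20 e on C4 at the reactant end of the path beside -0.14 e on C4 at the transition state. For the other carbon it sets 0.15 e on C7 at the reactant end of the path beside 0.08 e on C7 at the transition state.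

Energies enter from here on, and unless something else is named, an energy here is a free energy (harmonic, 1 M) at B3LYP-D3(BJ)/ma-def2-SVP (with p functions on hydrogen) in a conductor-like polarizable continuum model of dimethyl sulfoxide, and a barrier is counted from the complex of the two partners; the geometries were optimised in that medium too. Do the frontier orbitals of the separate partners point the same way as the charge? The gap from the HOMO of partner A to the LUMO of partner B at B3LYP-D3(BJ)/ma-def2-SVP (with p functions on hydrogen), 3.6 eV, is smaller than the gap from the HOMO of partner B to the LUMO of partner A at B3LYP-D3(BJ)/ma-def2-SVP (with p functions on hydrogen), 6.1 eV.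

What does it cost, in electronic energy, to bend each partner into the shape of the saddle point? The electronic distortion energy of partner B at B3LYP-D3(BJ)/ma-def2-SVP (with p functions on hydrogen) in a conductor-like polarizable continuum model of dimethyl sulfoxide, 12.3 kcal/mol, is larger than that of partner A, 8.6 kcal/mol. Set against this cost is an electronic interaction energy of -19.2 kcal/mol between the two distorted partners at the transition state at B3LYP-D3(BJ)/ma-def2-SVP (with p functions on hydrogen) in a conductor-like polarizable continuum model of dimethyl sulfoxide.

How high, then, is the pass in free energy? Keeping the structures of the saddle point and of the minima on both sides as B3LYP-D3(BJ)/ma-def2-SVP (with p functions on hydrogen) gave them, the barrier in free energy (harmonic, 1 M) above the complex of the two partners in a conductor-like polarizable continuum model of dimethyl sulfoxide is 9.3 kcal/mol at B3LYP-D3(BJ)/ma-def2-SVP (with p functions on hydrogen), 10.3 kcal/mol at B3LYP-D3(BJ)/def2-TZVP, 9.6 kcal/mol at ωB97M-V/def2-TZVP and 9.6 kcal/mol at ωB97X-D/def2-TZVP.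

Where does the step end? The calculation closes the path with a reaction energy of 8.0 kcal/mol in free energy (harmonic, 1 M) between the minima at the two ends of the path at B3LYP-D3(BJ)/ma-def2-SVP (with p functions on hydrogen) in a conductor-like polarizable continuum model of dimethyl sulfoxide.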